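The forecaster could see the two drawn structures, the list of bonds that change, and the method to be used; it had no energy, no distance and no bond order from the calculation. The reaction is `[H]/N=[CH:4]/[C:8](=C)[CH:3]=[O:5]>>[H]/N=[CH:4]/[O:5][CH:3]=[C:8]=C`. In the reactant `[H]/N=[CH:4]/[C:8](=C)[CH:3]=[O:5]` the imine carbon C4 is bonded to C8, which also carries a methylene group and the aldehyde carbon C3. In the product `[H]/N=[CH:4]/[O:5][CH:3]=[C:8]=C` C4 is bonded to O5. C4-O5 forms and C8-C4 breaks. C8-C3 rises to a double bond, while C3-O5 drops to a single bond, and C8 becomes the middle carbon of an allene. At the transition state the reacting atoms C4, C8, C3 and O5 make up a ring of four atoms.

The forecaster reasoned that the imine-bearing group walks across the three-atom spine from C8 to O5. It thought that such a shift would be electronically disfavoured for a saturated migrating centre, but that a trigonal carbon could offer its pi system to both ends at once. The four-membered cyclic array was expected to remain costly, and the barrier guessed from this should exceed that of a bond rotation or a proton shift. The forecaster judged the step to be endothermic, because a conjugated enal and imine would be traded for an allene and an enol-type ether. From that it inferred that the transition state should look like the product, with a forming bond expected to be already fairly short and a breaking bond expected to be noticeably stretched. The forecaster argued that C8-C4 would have to be largely severed before the allene could form.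

Geometry comes before energy. The optimised saddle point, characterised by a single imaginary frequency of 519i cm-1, has a C4-O5 distance of 1.91 Å at the transition state, against a C4-O5 distance of 1.35 Å at the product end of the path. The blind forecast of 1.90 Å for C4-O5 at the transition state was 0.01 Å too short, which counts as a hit. The bond that is given up starts from a C8-C4 distance of 1.48 Å at the reactant end of the path, and the saddle point shows a C8-C4 distance of 2.26 Å at the transition state. On this second distance, the forecast of 2.10 Å for C8-C4 was 0.16 Å too short.

How far each bond has come is a matter of bond orders, and here the bond orders are of Wiberg's kind, in the IAO basis and the charges are IAO charges, at B3LYP-D3(BJ)/def2-SVP. The analysis assigns a bond order of 0.29 for C4-O5 at the transition state and a bond order of 0.19 for C8-C4. Expressed as progress, C4-O5 has made 27% of its change in bond order, whereas C8-C4 has made 84% of its change in bond order. Within the spine the calculation finds a bond order of 1.33 for C8-C3 and a bond order of 1.14 for C3-O5. Over the pair, the two forming and breaking bonds have made 55% of their change in bond order on average. As to where the saddle point lies on the path, the blind forecast that the transition state would be late does not hold: this is a central transition state.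

The energies need a convention: unless something else is named, an energy here is an electronic energy at ωB97M-V/def2-TZVP on geometries from B3LYP-D3(BJ)/def2-SVP in the gas phase, and a barrier is counted from the minimum at the reactant end of the path. The two ends of the path are separated by a 19.5 kcal/mol reaction energy in electronic energy between the minima at the two ends of the path at ωB97M-V/def2-TZVP//B3LYP-D3(BJ)/def2-SVP in the gas phase. Two other functionals applied to the same geometries return a 93.6 kcal/mol barrier in electronic energy above the minimum at the reactant end of the path at B3LYP-D3(BJ)/def2-SVP in the gas phase and a 90.7 kcal/mol barrier in electronic energy above the minimum at the reactant end of the path at M06-2X/def2-TZVP//B3LYP-D3(BJ)/def2-SVP in the gas phase. The reference treatment yields a 92.5 kcal/mol barrier in electronic energy above the minimum at the reactant end of the path at ωB97M-V/def2-TZVP//B3LYP-D3(BJ)/def2-SVP in the gas phase. The blind forecast of 45.0 kcal/mol for the barrier in electronic energy above the minimum at the reactant end of the path at ωB97M-V/def2-TZVP//B3LYP-D3(BJ)/def2-SVP in the gas phase was 47.5 kcal/mol too low.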